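Take this step, `C[C:2]([CH3:4])=[CH:5][C-:1](C)[N+:10]#[C:7]c1ccccc1>>C[C:2](=[CH2:4])/[CH:5]=[C:1](C)\[N:10]=[CH:7]\c1ccccc1`, and start with the bonds that have to be made and broken: H4-C7 forms and H4-C4 breaks. What do you see on the left? C4 is a methyl carbon on C2, C2 is double-bonded to C5, and C5 is joined to C1, which carries the negative charge and a methyl group. Next to C1 stands N10 with the positive charge, triple-bonded to C7, and C7 carries the phenyl ring. Where does H4 go? From C4 to C7. On the right the molecule is neutral: C4-C2 rises to a double bond, C5-C1 rises to a double bond, C2-C5 drops to a single bond and N10-C7 drops to a double bond.

As drawn, from left to right, this step is a [1,6] shift of hydrogen from a methyl group, cis to the dipole on the far carbon of the vinyl group, to the nitrile carbon of a C-vinyl nitrile ylide, giving a 2-azatriene.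

What can you ask of this step? How high is its barrier, and how far does that number differ from level to level? The saddle point and the minima on both sides were optimised at B3LYP-D3(BJ)/def2-SVP, and each other level is a single point on those structures. The level is B3LYP-D3(BJ)/def2-SVP in the gas phase, the energies are given in electronic energy and a barrier is counted from the reactant at its lowest located minimum, unless something else is named.

So how high is the barrier on the geometry's own terms? The calculation arrives at a barrier that comes to 10.4 kcal/mol in electronic energy above the reactant at its lowest located minimum at B3LYP-D3(BJ)/def2-SVP in the gas phase. What does the first single point give? Here you meet a barrier that comes to 13.5 kcal/mol in electronic energy above the reactant at its lowest located minimum at M06-2X/6-31G(d)//B3LYP-D3(BJ)/def2-SVP in the gas phase. And the second single point? That one delivers a barrier that comes to 13.5 kcal/mol in electronic energy above the reactant at its lowest located minimum at ωB97X-D/def2-TZVP//B3LYP-D3(BJ)/def2-SVP in the gas phase.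

Now look at the two ends of the path. What lies between reactant and product? The geometry's own level has a -25.1 kcal/mol reaction energy in electronic energy between the reactant and the product, each at its lowest located minimum at B3LYP-D3(BJ)/def2-SVP in the gas phase. The first single point gives you a -27.4 kcal/mol reaction energy in electronic energy between the reactant and the product, each at its lowest located minimum at M06-2X/6-31G(d)//B3LYP-D3(BJ)/def2-SVP in the gas phase. The second shows a -25.5 kcal/mol reaction energy in electronic energy between the reactant and the product, each at its lowest located minimum at ωB97X-D/def2-TZVP//B3LYP-D3(BJ)/def2-SVP in the gas phase.

Back to the barriers: how far does each single point stand from the geometry's own level? Take them in the same order. From B3LYP-D3(BJ)/def2-SVP to M06-2X/6-31G(d)//B3LYP-D3(BJ)/def2-SVP the barrier, counted from the reactant at its lowest located minimum, rises by 3.1 kcal/mol; both barriers are in electronic energy in the gas phase. For the second single point, from B3LYP-D3(BJ)/def2-SVP to ωB97X-D/def2-TZVP//B3LYP-D3(BJ)/def2-SVP the barrier, counted from the reactant at its lowest located minimum, rises by 3.1 kcal/mol; both barriers are in electronic energy in the gas phase.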